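The groups at the reacting atoms can be read straight from the labelled structures: `CC(C)O[C:10]1=[CH:1][C:6](=[O:4])[C:7](=[O:8])[O:5]1>>CC(C)O[C:10]([CH:1]=[C:6]=[O:4])=[O:5].[C-:7]#[O+:8]`. As drawn, from left to right, this step is a loss of carbon monoxide from a furan-2,3-dione to an alpha-oxoketene.

In the reactant, five atoms make up the ring: C10, C1, C6, C7 and O5, in that order, with O5 closing back onto C10. C10 carries the isopropoxy group through an oxygen atom outside the ring, and it is bonded to O5 as well, so two oxygen atoms sit on this carbon. C10 is joined to C1 by the only carbon-carbon double bond of the ring. C1 bears a single hydrogen and no other substituent. C6 is a ketone carbon, with O4 as its carbonyl oxygen, and it stands next to C7. C7 is a carbonyl carbon as well, with O8 as its oxygen, and its other ring bond goes to O5. The two carbonyl groups thus sit on neighbouring ring atoms, and the isopropoxy group stands on the ring carbon that is bonded to O5.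

Two bonds break in this step, O5-C7 and C7-C6, and both belong to C7. They are the two ring bonds at C7, so the ring opens and C7 leaves with O8 as carbon monoxide, the second product. No new bond joins two atoms that were apart in the reactant: the remaining changes are changes of order between atoms already bonded. O5-C10 rises to a double bond, and O5 becomes the carbonyl oxygen of an ester group on C10. C1-C10 drops to a single bond. C6-C1 rises to a double bond, and C6, still bonded to O4, becomes the carbon of the ketene unit that carries that oxygen. C7-O8 rises to the triple bond of the carbon monoxide drawn on the right. The open-chain product therefore has C1, still with its hydrogen, between the ester carbon C10 and the ketene carbon C6, and the isopropoxy group stays on C10 throughout.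

At B3LYP-D3(BJ)/def2-SVP in the gas phase: electronic energies, counted from the minimum at the reactant end of the path; a bond's progress is the share made of its change in Wiberg bond order between the path's two ends. The step has a barrier of 18.2 kcal/mol and a reaction energy of +7.3 kcal/mol. At the saddle point O5-C7 measures 2.07 Å (bond order 0.24) and C7-C6 measures 1.98 Å (bond order 0.43). 63%: so far, on the mean, the two breaking bonds have come at the saddle point; over 158 steps of the class, computed alike, the median is 69%, and the middle eight tenths run from 65% to 74%: this step lies under the lower end of that span. Up to a reaction energy of +18.8 kcal/mol, their median, these steps make up the less uphill half, with saddle points at a median of 67%; the other half at 72%: in this class the bonds have come less far at the saddle points of the less uphill steps; this step is of the less uphill half. Beside two other classes computed alike, from the most downhill on, each with its median reaction energy and the median of how far the bonds have come at its saddle points: an intramolecular Diels-Alder reaction, 166 steps: -36.3 kcal/mol, 35%; a 1,3-dipolar cycloaddition of a nitrone to an alkene, 415 steps: -20.9 kcal/mol, 39%; this step's class, 158 steps: +18.8 kcal/mol, 69%. Over the steps of this step's class the bond in O5-C7's place is the further along at the saddle point in 78 of every 100, the one in C7-C6's place in 0; in 22 the two are level or no call can be made; in this step O5-C7 is the further along. In this step's class the bonds have come within 5 points of the class's median in eight of ten or more of the steps: so much to allow for on a next step of the class; less far the less uphill that next step is.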